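How high is the barrier of this step, and how far does that number depend on the kind of calculation behind it: `C[Si](C)(C)OC[C@:8]1([Cl:4])[N:1]=[N:7]1>>C[Si](C)(C)OC[C:8][Cl:4].[N:1]#[N:7]`?

The step drawn here, read from left to right, is a loss of dinitrogen from a diazirine to a carbene.

The bonds to break are C8-N1 and C8-N7, the two bonds that tie C8 to the nitrogen atoms. The bond between the nitrogen atoms is N1-N7, drawn as a double bond in the reactant and as a triple bond in the product. One molecule stands on the left and two stand on the right.

Look at the reactant, `C[Si](C)(C)OC[C@:8]1([Cl:4])[N:1]=[N:7]1`. C8, N1 and N7 make up a three-membered ring: two nitrogen atoms joined to each other, each of them also joined to C8. Neither nitrogen atom carries a substituent outside the ring. C8 has four bonds: one to N1, one to N7, one to Cl4 and one to a methylene carbon. That methylene carbon is bonded to an oxygen atom, and the oxygen atom is bonded to a silicon atom that bears three methyl groups, which makes this end of the molecule a trimethylsilyl ether. The silyl ether lies outside the ring, and none of its bonds stands among those that change. The molecule is neutral, with no formal charge on any atom.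

N1 and N7 leave as dinitrogen, `N#N`, and the ring is gone. What is new in `C[Si](C)(C)OC[C:8][Cl:4]` is C8 with two bonds only, one to Cl4 and one to the methylene carbon: the carbene centre of the product, drawn neutral.

Electronic energies in the gas phase, barriers from the reactant at its lowest located minimum; both levels on geometries from B3LYP-D3(BJ)/def2-SVP. 32.9 kcal/mol at B3LYP-D3(BJ)/def2-SVP, 28.2 kcal/mol at B3LYP-D3(BJ)/def2-TZVP: this step's barrier moves by -4.7 kcal/mol between the two. For that change the class's median is -4.4 kcal/mol over 56 steps computed alike; eight of ten lie between -5.3 kcal/mol and -3.3 kcal/mol; this step lies inside that span. For a next step of this class computed alike: add the class's median to the barrier at B3LYP-D3(BJ)/def2-SVP and allow for 1.1 kcal/mol: in eight of ten or more of these steps the sum lay that near the barrier at B3LYP-D3(BJ)/def2-TZVP. For this step too the sum came within the allowance: 28.5 kcal/mol, 0.3 kcal/mol from its barrier at B3LYP-D3(BJ)/def2-TZVP; with nothing added the two barriers lie 4.7 kcal/mol apart; this step is itself among the 56 steps counted.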